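How high is the barrier for this step, and what exactly does that number mean?

Let us start with the drawing: `CC[C:5]1=[CH:9][CH:1]=[CH:10][CH2:2][S:4](=O)(=O)[CH2:6]1>>CC[C:5](/[CH:9]=[CH:1]\[CH:10]=[CH2:2])=[CH2:6].O=[S:4]=O`. S4 carries two oxygens and stands between two methylene carbons, C2 and C6. C6 is bonded to C5, and C5 bears the ethyl group and a double bond to C9. C2 is bonded to C10, and C10 has a double bond to C1. The ring of the reactant has seven atoms. On the right, the sulfur stands apart with its two oxygens as sulfur dioxide. C2-S4 and C6-S4 break. C2-C10, C1-C9 and C5-C6 each rise to a double bond, while C10-C1 and C9-C5 each drop to a single bond.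

The step drawn here, read from left to right, is a cheletropic loss of sulfur dioxide from a 2,7-dihydrothiepine 1,1-dioxide to a hexa-1,3,5-triene whose middle double bond is cis along the chain.

Before any number, consider what one would expect from these structures alone. The forecaster reasoned that both carbon-sulfur bonds would break in one motion. It expected the growing triene to be conjugated at the saddle point. The opening ring should also release some stored energy, and both effects should ease the climb. The ethyl group on C5 was expected to add little to it. The forecaster reasoned that trading carbon-sulfur sigma bonds for a carbon-carbon pi bond would cost energy. Conjugation over the three double bonds and the opened ring should repay part of that cost, but the products would still lie above the reactant.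

One saddle point can carry several barrier numbers, so each one needs its terms stated. For this answer, what follows is electronic energy at ωB97M-V/def2-TZVP on geometries from B3LYP-D3(BJ)/def2-SVP in the gas phase wherever nothing else is named, with each barrier counted from the reactant at its lowest located minimum. The calculation gives a barrier of 37.3 kcal/mol in electronic energy above the reactant at its lowest located minimum at ωB97M-V/def2-TZVP//B3LYP-D3(BJ)/def2-SVP in the gas phase. As for that height, the blind forecast of 29.0 kcal/mol for the barrier in electronic energy above the reactant at its lowest located minimum at ωB97M-V/def2-TZVP//B3LYP-D3(BJ)/def2-SVP in the gas phase came out 8.3 kcal/mol too low.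

What does the level of theory do to this number? Keeping the structures of the saddle point and of the minima on both sides as B3LYP-D3(BJ)/def2-SVP gave them, the barrier in electronic energy above the reactant at its lowest located minimum in the gas phase is 20.6 kcal/mol at B3LYP-D3(BJ)/def2-SVP, 31.0 kcal/mol at M06-2X/6-311+G(d,p), 34.1 kcal/mol at PBE0-D3(BJ)/def2-TZVP, 30.8 kcal/mol at ωB97X-D/def2-SVP and 37.3 kcal/mol at ωB97M-V/def2-TZVP. Each of these levels can then be set against the level that made the geometries. In electronic energy in the gas phase, the change from B3LYP-D3(BJ)/def2-SVP to M06-2X/6-311+G(d,p)//B3LYP-D3(BJ)/def2-SVP raises the barrier, counted from the reactant at its lowest located minimum, by 10.4 kcal/mol. Likewise, in electronic energy in the gas phase, the change from B3LYP-D3(BJ)/def2-SVP to PBE0-D3(BJ)/def2-TZVP//B3LYP-D3(BJ)/def2-SVP raises the barrier, counted from the reactant at its lowest located minimum, by 13.5 kcal/mol. And in electronic energy in the gas phase, the change from B3LYP-D3(BJ)/def2-SVP to ωB97X-D/def2-SVP//B3LYP-D3(BJ)/def2-SVP raises the barrier, counted from the reactant at its lowest located minimum, by 10.2 kcal/mol.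

Last comes where the step leads. The step has a reaction energy in electronic energy between the minima at the two ends of the path at B3LYP-D3(BJ)/def2-SVP in the gas phase that comes to 12.9 kcal/mol. The path ends on a reaction energy in electronic energy between the minima at the two ends of the path at ωB97M-V/def2-TZVP//B3LYP-D3(BJ)/def2-SVP in the gas phase that comes to 24.4 kcal/mol. The two sides show a reaction energy in electronic energy between the separate, relaxed molecules of the two sides at ωB97M-V/def2-TZVP//B3LYP-D3(BJ)/def2-SVP in the gas phase that comes to 24.5 kcal/mol. The blind forecast of 7.0 kcal/mol for the reaction energy in electronic energy between the separate, relaxed molecules of the two sides at ωB97M-V/def2-TZVP//B3LYP-D3(BJ)/def2-SVP in the gas phase came out 17.5 kcal/mol too low.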